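`C[N+:5](=[CH2:8])[CH2-:1].C[C:2]#[CH:6]>>C[N:5]1[CH2:8][CH:6]=[C:2](C)[CH2:1]1`

`C/[N+:5]([CH2-:1])=[CH:8]/[C:10](C)=[O:3].C[C:2]#[CH:6]>>C[N:5]1[CH2:1][C:2](C)=[CH:6][C@H:8]1[C:10](C)=[O:3]`

The pair shown is made of two reactions of a single class: from left to right as drawn, a 1,3-dipolar cycloaddition of an azomethine ylide to an alkyne each time.

The hydrogen member and the acetyl member share one alkyne, in which C2 bears a methyl group and C6 bears a hydrogen. They also share one ylide core, in which N5 carries a methyl group and a positive charge, is double-bonded to C8 and singly bonded to C1, and C1 carries the negative charge. These two molecules make up the left-hand side of each reaction. On the right-hand side of each stands one molecule, a ring of five atoms in the sequence N5, C8, C6, C2, C1, with no formal charge on N5 or C1. The new bonds in each member are C8-C6 and C1-C2. No link between two atoms is gone outright: C8-N5 is a double bond on the left and a single bond on the right, and C6-C2 is a triple bond on the left and a double bond on the right. The members differ at C8 alone. In the hydrogen member C8 carries two hydrogens on each side. In the acetyl member one of these hydrogens is an acetyl group, attached through its carbonyl carbon C10, which is double-bonded to O3. On each side this group sits directly on C8, an atom whose bonds change: on the left at the carbon end of the C8-N5 double bond, on the right on the ring atom that holds the new bond C8-C6.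

Only the level changes; the reaction energies stay electronic and in the gas phase; the four numbers rest on the structures optimised at B3LYP-D3(BJ)/def2-SVP; which member has the lower, that is the more negative, reaction energy is said only for differences above 1.0 kcal/mol; one definition serves both members: right-hand side less left-hand side, taken between the separate, relaxed molecules of the two sides. The hydrogen member's reaction energy at M06-2X/def2-TZVP amounts to -81.5 kcal/mol, the acetyl member's to -65.3 kcal/mol, so that the hydrogen member lies 16.2 kcal/mol lower. The hydrogen member has a reaction energy of -86.0 kcal/mol at ωB97M-V/def2-TZVP, the acetyl member one of -70.4 kcal/mol; the two differ by 15.6 kcal/mol, with the hydrogen member the lower. The acetyl member's reaction energy less the hydrogen member's equals the energy of an exchange on paper, in which the acetyl member's reaction runs forwards and the hydrogen member's backwards. Between M06-2X/def2-TZVP and ωB97M-V/def2-TZVP the shifts in reaction energy are -4.5 kcal/mol for the hydrogen member, -5.1 kcal/mol for the acetyl member; the difference reads +16.2 kcal/mol at M06-2X/def2-TZVP and +15.6 kcal/mol at ωB97M-V/def2-TZVP and so changes by 0.6 kcal/mol. From 374 reactions of this class 545 pairs were formed and counted: one reaction energy shifts by 5.4 kcal/mol and a pair's difference by 0.3 kcal/mol (median sizes); in eight pairs out of ten the difference changes by 0.9 kcal/mol at most; ranking is possible at M06-2X/def2-TZVP for 467 pairs: at ωB97M-V/def2-TZVP the ranking comes out the same in 461, opposite in none, too close to call in 6; that count includes this pair. Looking ahead to the next pair of this class, no correction is applied: the difference at M06-2X/def2-TZVP is taken over at ωB97M-V/def2-TZVP, and eight times out of ten that misses by 0.9 kcal/mol or less; the ranking is kept in 461 of 467 ranked pairs; single reaction energies are shifted at least twice as much, 5.4 kcal/mol against 0.3 kcal/mol in the median; agreement between the two settings is counted; the accuracy of either level is a separate matter. The rule, applied to this pair, misses by 0.6 kcal/mol, within the 0.9 kcal/mol allowed; at M06-2X/def2-TZVP as at ωB97M-V/def2-TZVP, the lower reaction energy belongs to the hydrogen member.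

How often such an estimate holds was counted on some computed cases of the class; for further cases it may hold less often.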